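The question is which bonds are made and broken between the labelled atoms in `C/[CH:9]=[N:3]/[C:8](O)=[CH:6]\C>>C[CH:9]1[N:3]=[C:8](O)[CH:6]1C`, and how high the barrier of this step is. This step is classed by the bonds that change in it: a carbon-carbon bond forms, a carbon-nitrogen single bond becomes a double bond, a carbon-carbon double bond becomes a single bond and a carbon-nitrogen double bond becomes a single bond; the other members are steps that start from one molecule, taken from a public data set and computed anew, that share this pattern. In the steps of one class the same bonds change and the same ones share an atom; the members have at most 10 non-hydrogen atoms.

One bond has to be made, C9-C6, and none breaks outright. The reactant is an open-chain molecule whose backbone runs C9, N3, C8, C6, with a double bond between C9 and N3, a single bond between N3 and C8, and a double bond between C8 and C6. C9 bears one hydrogen and a methyl group. N3 bears no hydrogen and is bonded to its two chain neighbours alone. C8 bears a hydroxy group. C6 bears one hydrogen and a methyl group. In the step, C9-C6 forms and joins the two ends of the backbone. C9-N3 drops to a single bond, C8-N3 rises to a double bond and C8-C6 drops to a single bond. What is new in the product is a four-membered ring of one nitrogen and three carbons. In it the two methyl-bearing carbons are directly bonded, each with four single bonds, and the hydroxy-bearing carbon carries the ring's one double bond, to nitrogen.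

Both barriers count from the minimum at the reactant end of the path, at B3LYP-D3(BJ)/def2-SVP in the gas phase, with geometries and harmonic frequencies of that level; in this class one molecule passes through the saddle point. Vibrations keep half a quantum each even at absolute zero: the zero-point energy; its change on the way to the saddle point goes into the barrier. This step's barrier: 36.1 kcal/mol in electronic energy, 35.6 kcal/mol with zero-point energy; the correction is -0.5 kcal/mol. 190 steps counted for the class: a median correction of -0.9 kcal/mol, four in five between -1.7 kcal/mol and -0.4 kcal/mol; this step's correction lies inside that range. An estimate for a further step of the class: its electronic barrier with 0.9 kcal/mol taken off, give or take 0.8 kcal/mol; at least four counted steps in five bear that out. 36.1 kcal/mol less 0.9 kcal/mol leaves 35.2 kcal/mol; computed: 35.6 kcal/mol; the gap, 0.4 kcal/mol, lies inside the margin.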